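The bromo member: `O=c1o[cH:2][cH:8][cH:7][c:3]1F.C[C:4]#[C:6]Br>>C[C:4]1=[C:6](Br)[C@@H:2]2OC(=O)[C@@:3]1(F)[CH:7]=[CH:8]2`

The phenyl member: `O=c1o[cH:2][cH:8][cH:7][c:3]1F.C[C:4]#[C:6]c1ccccc1>>C[C:4]1=[C:6](c2ccccc2)[C@@H:2]2OC(=O)[C@@:3]1(F)[CH:7]=[CH:8]2`

One class holds both reactions shown: taken from left to right as drawn, either one is a Diels-Alder reaction of a 2-pyrone with an alkyne.

Both reactions start from the same ring, `O=c1o[cH:2][cH:8][cH:7][c:3]1F`: a pyrone with fluorine on C3. Each left-hand side adds one alkyne with a methyl group on C4. For the bromo member that alkyne is `C[C:4]#[C:6]Br`, for the phenyl member `C[C:4]#[C:6]c1ccccc1`. Each right-hand side is one bicyclic molecule: `C[C:4]1=[C:6](Br)[C@@H:2]2OC(=O)[C@@:3]1(F)[CH:7]=[CH:8]2` for the bromo member, `C[C:4]1=[C:6](c2ccccc2)[C@@H:2]2OC(=O)[C@@:3]1(F)[CH:7]=[CH:8]2` for the phenyl member.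

The bond changes are the same in both. Two bonds form, C3-C4 and C2-C6, so C3 and C2 are the pyrone's atoms in the new links, and C4 and C6 are the alkyne's. C4-C6, a triple bond on the left, drops to a double bond. C3-C7 drops to a single bond. C8-C2 drops to a single bond. C7-C8 rises to a double bond. The ring oxygen on C2 and the carbonyl carbon on C3 now form a bridge between those two atoms.

The one changed group sits on C6: a bromine atom in the bromo member, a phenyl ring in the phenyl member. So the group stands directly on an atom whose bonds change. On the left, C6 is an alkyne carbon triply bonded to C4. On the right, C6 carries the same group, is doubly bonded to C4, and has its new single bond to C2.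

Only the level changes; the reaction energies stay electronic and in the gas phase; the same structures, those optimised at B3LYP-D3(BJ)/def2-SVP, are used at both levels; either member's reaction energy is a difference between the separate, relaxed molecules of the two sides: right-hand side less left-hand side; which member has the lower, that is the more negative, reaction energy is said only for differences above 1.0 kcal/mol.

At B3LYP-D3(BJ)/def2-SVP the reaction energy of the bromo member is -42.9 kcal/mol and that of the phenyl member -36.3 kcal/mol: the bromo member is lower in reaction energy by 6.6 kcal/mol.

The reaction energies at B3LYP-D3(BJ)/def2-TZVP are -36.5 kcal/mol (the bromo member) and -29.4 kcal/mol (the phenyl member), so that the bromo member lies 7.1 kcal/mol lower.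

Subtracting the bromo member's reaction energy from the phenyl member's gives the energy of a formal exchange: the phenyl member's reaction forwards, the bromo member's backwards.

On going from B3LYP-D3(BJ)/def2-SVP to B3LYP-D3(BJ)/def2-TZVP the reaction energy of the bromo member shifts by +6.4 kcal/mol, the one of the phenyl member by +6.9 kcal/mol; that takes the difference from +6.6 kcal/mol to +7.1 kcal/mol: a change of 0.5 kcal/mol.

For 550 counted pairs from 320 reactions of the class, this change of level shifts a reaction energy by 7.0 kcal/mol and the difference within a pair by 0.6 kcal/mol, median sizes; in eight pairs out of ten the difference changes by at most 1.0 kcal/mol; ranking is possible at B3LYP-D3(BJ)/def2-SVP for 430 pairs: at B3LYP-D3(BJ)/def2-TZVP the ranking comes out the same in 391, opposite in none, too close to call in 39; this pair is one of the pairs counted for the class.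

For one more pair from the class, estimate the difference at B3LYP-D3(BJ)/def2-TZVP by the one at B3LYP-D3(BJ)/def2-SVP; eight times out of ten the two lie within 1.0 kcal/mol; in 391 of the 430 ranked pairs the lower member stays the same; for a single reaction energy the median shift is 7.0 kcal/mol: at least twice a difference's 0.6 kcal/mol; the 1.0 kcal/mol reflects how the differences scatter, not how accurate either level is.

This pair: a change of 0.5 kcal/mol in the difference, within the 1.0 kcal/mol that covers eight pairs in ten; and the bromo member keeps the lower reaction energy from B3LYP-D3(BJ)/def2-SVP to B3LYP-D3(BJ)/def2-TZVP.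

How often such an estimate holds was counted on some computed cases of the class; for further cases it may hold less often.

On the same geometries the more reliable ωB97M-V/def2-TZVP gives reaction energies of -45.7 kcal/mol for the bromo member and -39.7 kcal/mol for the phenyl member.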